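In `C(c1ccccc1)C[C@@H](C(O)=O)NC(c1cnc2c(nc([nH:9][c:5]2=[O:7])N)n1)=O.[OH2:8]>>c1ccccc1CC[C@@H](C(O)=O)NC(c1nc2nc(N)[n:9][c:5](c2nc1)[OH:7])=O.[OH2:8]`, how large is the barrier, and how long are N9-H9 and O7-H8 at the saddle point?

The forecaster pictured one water molecule bridging the ring carbonyl and the hydrogen on N9, so that both protons would shift in one cyclic transition state. The forecaster was given the structures, the changing bonds, the method and what was asked, and no number. It reasoned that a direct transfer without the water would cost far more. The amino group beside N9 was expected to push electron density into the ring and to make N9 and O7 more basic. The forecaster argued that the electron-poor fused ring would make the hydrogen on N9 more acidic. Both effects should favour the relay.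

For the height of the barrier, the forecaster reasoned from related amide-like rings. It expected the loss of zero-point energy in the two stretching modes to bring the electronic barrier down. The forecaster judged that the entropy penalty would be small, since the water and the ring would form a cycle before the step.

For the lengths, the forecaster expected a transition state with both transfers coupled but uneven. It reasoned that O7 would be a good base and would pull H8 from the water early. O7-H8 should therefore be fairly well formed. The forecaster thought N9-H9 would be substantially stretched, with H9 roughly shared between N9 and O8.

Now leave the forecast and read the drawing.

The change drawn is a proton shift from a nitrogen to the oxygen of the carbonyl group beside it, with water carrying the proton.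

On the left, C5 carries O7 as a carbonyl group, N9 carries H9, and the water holds H8 on O8. On the right, O7 carries the former H8, N9 carries no hydrogen, and the water holds the former H9 on O8. So O7-H8 forms, H9-O8 forms, N9-H9 breaks, H8-O8 breaks, and C5-O7 becomes single. The amide side chain with its phenyl group and its acid group carries no reacting label.

The neural network potential OrbMol v2 supplied energies and coordinates. The potential mimics ωB97M-V/def2-TZVPD. The electronic energies were corrected by a small network taught on related steps at the potential's target DFT level. Throughout, the zero is the partners' complex, in gas-phase free energy (298 K and 1 atm, low modes after Grimme).

How high, then? The calculation gives the step a 14.5 kcal/mol barrier. The blind forecast of 15.0 kcal/mol for the barrier proved 0.5 kcal/mol too high. The other energy to know is a reaction energy that comes to 3.6 kcal/mol from one end of the path to the other, with the products still together as one complex. The start is one located arrangement of the partners, in one conformer, which need not be the lowest.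

Now look at the transition state itself. The bond orders are Wiberg's, by GFN2-xTB. How far has each bond changed there? Around H9, the saddle point has a bond order of 0.42 for N9-H9 at the saddle and a bond order of 0.46 for H9-O8. Around H8, it has a bond order of 0.40 for O7-H8 and a bond order of 0.44 for H8-O8. At C5, the same structure has a bond order of 1.30 for C5-N9 and a bond order of 1.42 for C5-O7.

Now the lengths. H8-O8 belongs to the water on the left: the reactant has H8-O8 measuring 0.98 Å at the reactant end of the path, and the saddle point has H8-O8 measuring 1.21 Å at the saddle point. H9-O8 belongs to the water on the right: the saddle point has H9-O8 at 1.22 Å at the saddle, and the product has H9-O8 of length 0.98 Å at the end of the path.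

Turn to your first bond, N9-H9: the reactant has an N9-H9 separation of 1.02 Å at the reactant end, and the saddle point has N9-H9 at 1.28 Å at the saddle. The guess of 1.28 Å for N9-H9 was right to the printed digit.

That leaves O7-H8: the product has O7-H8 measuring 0.99 Å at the path's end, and the saddle point has O7-H8 of length 1.22 Å at the saddle. The forecast of 1.16 Å for O7-H8 ended up 0.06 Å too short. The correction enters the electronic energy only, and the thermal terms are the potential's own.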